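The drawing to start from is `Br/[CH:9]=[CH:2]/[CH:4]=[CH2:8].O=C1C=CC(=O)[CH:5]=[C:7]1Br>>O=C1C=CC(=O)[C@@H:5]2[CH2:8][CH:4]=[CH:2][C@@H:9](Br)[C@:7]12Br`. At first sight the forecaster thought that the two carbonyl groups would pull electron density out of the double bond between C5 and C7, and that the bromine on C7 would add further inductive withdrawal.

As drawn, from left to right, this step is a Diels-Alder reaction. Partner A is `[CH2:8]=[CH:4]/[CH:2]=[CH:9]/Br`, which bears C2, C4, C8 and C9, and partner B is `O=C1C=CC(=O)[C:7](Br)=[CH:5]1`, which bears C5 and C7.

Reading the drawing as any chemist would, C9 carries a bromine and C8 is a methylene end, while C7 carries a bromine and C5 a hydrogen. Two bonds form, C8-C5 and C9-C7, and a new ring of six atoms closes onto the ring with the two carbonyl groups. C4-C2 rises to a double bond. C8-C4, C2-C9 and C5-C7 each drop to a single bond.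

The forecaster argued that the empty orbital of partner B would lie low and that the addition should go easily. It reasoned that the bromine on C7 would shift the largest acceptor coefficient onto C5. The bromine on C9 was thought to be a weak donor that would place the largest donor coefficient on C8. The forecaster concluded that both effects would point the same way, and that C8-C5 would form well ahead of C9-C7. A markedly uneven pair of distances would then be expected at the transition state, with C9-C7 the longer one. The forecaster judged that the transition state should be early because the dienophile looked so activated and the reaction should be strongly exothermic. The forecaster assumed that dispersion between the bromines and the quinone ring would lower the electronic barrier further. The forecaster guessed a figure for the barrier and a figure for each of the two distances.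

Now to the structure at the top of the climb, beginning with the two new bonds. The optimised geometry has a C8-C5 distance of 1.99 Å at the transition state. The forecast of 2.15 Å for C8-C5 turned out 0.16 Å too long. The bond between the two bromine-bearing carbons comes next, with a C9-C7 distance of 2.60 Å. The forecast of 2.55 Å for C9-C7 turned out 0.05 Å too short, which counts as a hit. For comparison, the finished molecule has a C8-C5 distance of 1.53 Å at the product end of the path and a C9-C7 distance of 1.54 Å.

Distances alone tell a chemist only part of what is going on in a bond. To judge how far each bond has come, by bond order is meant the Wiberg bond order in the IAO basis, by charge the IAO charge, at B3LYP-D3(BJ)/def2-SVP. The motion across the top of the climb comes with a single imaginary frequency of 487i cm-1. In that motion, C8-C5 makes up 87% of the stretching of the two forming bonds in the imaginary mode, and C9-C7 makes up 13% of the stretching of the two forming bonds in the imaginary mode. The two new bonds stand at a bond order of 0.50 for C8-C5 at the transition state and a bond order of 0.21 for C9-C7. Put as progress, C8-C5 stands at 50% of its change in bond order, and C9-C7 stands at 21% of its change in bond order. On average the two forming bonds stand at 36% of their change in bond order, with a synchronicity of 0.60 at the transition state. The blind forecast that the transition state would be early holds: the transition state is early.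

The old bonds deserve a look as well. The chain of partner A has a bond order of 1.38 for C8-C4 at the transition state, a bond order of 1.40 for C4-C2 and a bond order of 1.49 for C2-C9. In partner B, the reacting double bond shows a bond order of 1.34 for C5-C7.

Electrons also travel between the two molecules on the way up. Here partner A has given up 0.19 e of charge at the transition state, and partner B has taken up 0.19 e of charge at the transition state. Turning to the orbitals of the two separate molecules, the gap from the HOMO of partner A to the LUMO of partner B at B3LYP-D3(BJ)/def2-SVP, 2.6 eV, is smaller than the gap from the HOMO of partner B to the LUMO of partner A at B3LYP-D3(BJ)/def2-SVP, 6.4 eV.

That leaves the energy, which is what decides how a chemist would plan around this step. For all that comes now, unless the sentence names something else, read every energy as electronic energy at PBE0-D3(BJ)/def2-TZVP on geometries from B3LYP-D3(BJ)/def2-SVP in the gas phase and every barrier as measured from the separated molecules. This step's numbers are for its exo transition state. Bending each molecule into its transition-state shape has a price. On that cost, the electronic distortion energy of partner A at B3LYP-D3(BJ)/def2-SVP in the gas phase, 20.5 kcal/mol, is larger than that of partner B, 12.9 kcal/mol. Set against it stands an electronic interaction energy of -23.7 kcal/mol between the two distorted partners at the transition state at B3LYP-D3(BJ)/def2-SVP in the gas phase. The 20.5 kcal/mol of electronic energy to distort partner A, the 12.9 kcal/mol of electronic energy to distort partner B and the electronic interaction energy of -23.7 kcal/mol between them add up to the barrier of 9.7 kcal/mol in electronic energy above the separated molecules at B3LYP-D3(BJ)/def2-SVP in the gas phase.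

Two energies remain, one for the whole step and one for the climb. The overall balance of the step is a -44.6 kcal/mol reaction energy between the separate, relaxed molecules of the two sides, in electronic energy at PBE0-D3(BJ)/def2-TZVP//B3LYP-D3(BJ)/def2-SVP in the gas phase. For the climb itself the calculation arrives at a barrier of 10.7 kcal/mol above the separated molecules, in electronic energy at PBE0-D3(BJ)/def2-TZVP//B3LYP-D3(BJ)/def2-SVP in the gas phase. The blind forecast of 14.0 kcal/mol for the barrier in electronic energy above the separated molecules at PBE0-D3(BJ)/def2-TZVP//B3LYP-D3(BJ)/def2-SVP in the gas phase turned out 3.3 kcal/mol too high.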